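The two starting molecules are `c1ccc([C:9]#[N+:1][S-:7])cc1` and `CC(=O)OCC[C:3]#[CH:6]`. In the sulfur compound, C9 carries the phenyl ring and is triply bonded to N1. N1 bears the formal positive charge, and S7, bonded to N1, bears the formal negative charge. In the alkyne, C3 and C6 are joined by the triple bond. C3 carries a chain of two methylene groups that ends in the acetate ester group, and C6 carries a hydrogen atom. The two ends of the alkyne are therefore different, and the alkyne can meet the sulfur compound in two orientations.

On the substituted carbon at carbon path, `c1ccc([C:9]#[N+:1][S-:7])cc1.CC(=O)OCC[C:3]#[CH:6]>>CC(=O)OCC[c:3]1[c:9](-c2ccccc2)[n:1][s:7][cH:6]1`, C9-C3 forms and S7-C6 forms. The product `CC(=O)OCC[c:3]1[cH:6][s:7][n:1][c:9]1-c1ccccc1` has the chain on C3, which is bonded to the phenyl-bearing C9, and the ring hydrogen on C6, which is bonded to S7. On the substituted carbon at sulfur path, `c1ccc([C:9]#[N+:1][S-:7])cc1.CC(=O)OCC[C:3]#[CH:6]>>CC(=O)OCC[c:3]1[s:7][n:1][c:9](-c2ccccc2)[cH:6]1`, C9-C6 forms and S7-C3 forms. The product `CC(=O)OCC[c:3]1[cH:6][c:9](-c2ccccc2)[n:1][s:7]1` has the chain on C3, which is bonded to S7, and C6 stands between C3 and C9. Each product has a five-membered ring in which sulfur and nitrogen are bonded to each other.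

Both paths begin from the same pair of molecules, and each makes two new bonds. How high does each transition state lie above that pair? Does one orientation stand apart? How do the two transition states differ in charge at the reacting atoms?

Bond orders are Wiberg bond orders in the IAO basis and charges are IAO charges, at B3LYP-D3(BJ)/def2-SVP. Taking the progress of the bonds at the saddle points, the transition state is early in both paths. Unless the sentence names something else, read every energy as electronic energy at ωB97M-V/def2-TZVP on geometries from B3LYP-D3(BJ)/def2-SVP in the gas phase and every barrier as measured from the separated molecules. For the height of the two transition states, the barrier in electronic energy above the separated molecules at ωB97M-V/def2-TZVP//B3LYP-D3(BJ)/def2-SVP in the gas phase on the substituted carbon at sulfur path, 11.2 kcal/mol, and that on the substituted carbon at carbon path, 11.8 kcal/mol, are about the same. Expressed as a gap, the barrier in electronic energy above the separated molecules at ωB97M-V/def2-TZVP//B3LYP-D3(BJ)/def2-SVP in the gas phase of the substituted carbon at carbon path and that of the substituted carbon at sulfur path lie 0.6 kcal/mol apart, which counts as about the same. In the calculation, the substituted carbon at sulfur path and the substituted carbon at carbon path lie too close to name a winner. For the two ring products, the reaction energy in electronic energy between the separate, relaxed molecules of the two sides at ωB97M-V/def2-TZVP//B3LYP-D3(BJ)/def2-SVP in the gas phase on the substituted carbon at sulfur path, -86.5 kcal/mol, and that on the substituted carbon at carbon path, -85.6 kcal/mol, are about the same.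

What do the two saddle points look like side by side? The two paths are about the same in the mean share of their change in bond order that the two forming bonds have made and the synchronicity, all at the transition state. Which new bond has come further on the path that joins C9 to C3? At the transition state of the substituted carbon at carbon path, S7-C6 and C9-C3 are about equally far along.

Where do the two transition states part in charge? At the carbon bearing the phenyl ring, the charge on C9 at the transition state of the substituted carbon at carbon path, 0.10 e, is more negative than that at the transition state of the substituted carbon at sulfur path, 0.14 e. At the sulfur atom, the charge on S7 at the transition state of the substituted carbon at carbon path, 0.04 e, is more positive than that at the transition state of the substituted carbon at sulfur path, -0.02 e. The alkyne carbons carry -0.09 e on C3 at the transition state of the substituted carbon at carbon path and -0.21 e on C6. In the other orientation, these two atoms carry -0.24 e on C6 at the transition state of the substituted carbon at sulfur path and -0.01 e on C3.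

Finally, the energies of the geometry optimisation itself stand side by side: the barrier in electronic energy above the separated molecules at B3LYP-D3(BJ)/def2-SVP in the gas phase on the substituted carbon at carbon path, 7.8 kcal/mol, is higher than that on the substituted carbon at sulfur path, 5.4 kcal/mol.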